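The groups at the reacting atoms can be read off the step as drawn: `C=C/[CH:3]=[N+:5](\C)[CH2-:7].C[C:6]#[C:9]CC#N>>C=C[C@H:3]1[N:5](C)[CH2:7][C:9](CC#N)=[C:6]1C`. As drawn, from left to right, this step is a 1,3-dipolar cycloaddition of an azomethine ylide to an alkyne. In the ylide, `C=C/[CH:3]=[N+:5](/[CH2-:7])C`, C3 carries a vinyl group and one hydrogen and is double-bonded to N5. N5 bears a methyl group and the formal positive charge. C7, the other end of the ylide, is a methylene carbon with the formal negative charge. The alkyne, `C[C:6]#[C:9]CC#N`, has a triple bond between C6 and C9: C6 bears a methyl group, and C9 a cyanomethyl group. The product, `C=C[C@@H:3]1[C:6](C)=[C:9](CC#N)[CH2:7][N:5]1C`, is a neutral molecule with a ring of five atoms, of which N5 is the one nitrogen. Two bonds are new on the product side: C3-C6 forms and C7-C9 forms. No pair of atoms bonded on the left is unbonded on the right. C3-N5 drops to a single bond, and C6-C9 is a double bond in the product, between the ring carbons that carry the methyl and the cyanomethyl group. C3 now carries four different substituents, its vinyl group, its hydrogen, N5 and C6, and the drawing fixes its configuration. Neither N5 nor C7 carries a formal charge in the product. The two levels differ in how the energy is computed, not in the structures: the geometries are those of B3LYP-D3(BJ)/def2-SVP; by reaction energy is meant the difference between the separate, relaxed molecules of the two sides; the comparison is of electronic energies in the gas phase. At B3LYP/def2-SVP this step's reaction energy is -69.8 kcal/mol; at B3LYP-D3(BJ)/def2-SVP it is -78.6 kcal/mol, a shift of -8.8 kcal/mol. Among the 482 steps counted for this class, shifts run from -9.2 kcal/mol to -6.0 kcal/mol in eight cases of ten, with a median of -7.4 kcal/mol; this step, one of those counted, lies inside that span. As to a further step of the class, its reaction energy at B3LYP/def2-SVP less 7.4 kcal/mol stands for the one at B3LYP-D3(BJ)/def2-SVP, with a margin of 1.8 kcal/mol, that span's farthest reach from its median; such a margin covers the move from one level to the other and says nothing of the error left at the second. This step by the rule: -69.8 kcal/mol less 7.4 kcal/mol comes to -77.2 kcal/mol; the value computed at B3LYP-D3(BJ)/def2-SVP is -78.6 kcal/mol; the difference, 1.4 kcal/mol, is inside the margin.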